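The groups at the reacting atoms can be read straight off the drawing of `CC[C:7]#[N+:2][CH2-:6].C[C:4]1=[CH:1]C1>>CC[C:7]1=[N:2][CH2:6][C@H:1]2C[C@@:4]12C`: an ethyl group on C7, a methyl group on C4, one hydrogen on C1, two hydrogens on C6. As drawn, from left to right, this step is a 1,3-dipolar cycloaddition of a nitrile ylide to an alkene. Two molecules stand on the left. In the ylide `[CH2-:6][N+:2]#[C:7]CC`, C6 is a methylene end with a formal negative charge, joined to N2, which has a formal positive charge and a triple bond to C7. The alkene `C[C:4]1=[CH:1]C1` is a cyclopropene: a three-membered ring with C4-C1 as its double bond and a methylene as its third member. One molecule stands on the right, `CC[C:7]1=[N:2][CH2:6][C@H:1]2C[C@@:4]12C`, with no formal charges. Two new bonds appear, C7-C4 and C6-C1, and C4-C1 drops to a single bond. The carbon-nitrogen triple bond of the ylide is an imine double bond on this side. C7, N2, C6, C1 and C4 make a five-membered ring, which shares C4-C1 with the three-membered ring.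

One set of geometries, optimised at B3LYP-D3(BJ)/def2-SVP, serves both levels; the energies are electronic, in the gas phase; by reaction energy is meant the difference between the separate, relaxed molecules of the two sides. From B3LYP/def2-SVP to B3LYP-D3(BJ)/def2-SVP this step's reaction energy goes from -88.6 kcal/mol to -95.8 kcal/mol: a shift of -7.2 kcal/mol. Among the 262 steps counted for this class, the shift has a median of -7.4 kcal/mol, eight of ten from -9.0 kcal/mol to -6.1 kcal/mol; this step is among those counted and lies inside that span. For a further step in this class, take 7.4 kcal/mol off the value at B3LYP/def2-SVP, and the result estimates its reaction energy at B3LYP-D3(BJ)/def2-SVP, give or take 1.6 kcal/mol (how far the span above reaches from its median); that margin is on the change of level alone. On this step: -88.6 kcal/mol less 7.4 kcal/mol gives -96.0 kcal/mol; at B3LYP-D3(BJ)/def2-SVP the calculation gives -95.8 kcal/mol; 0.2 kcal/mol apart, inside the margin.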